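What sits on the reacting atoms, and what stands next to them? You can read that off the drawing: `C=C[C:4]#[N+:8][O-:1].C[C@@H](Br)[CH:7]=[O:2]>>C=C[C:4]1=[N:8][O:1][C@H:7]([C@@H](C)Br)[O:2]1`. The step drawn here, read from left to right, is a 1,3-dipolar cycloaddition of a nitrile oxide to a carbonyl group.

Take the left side. The nitrile oxide carries a vinyl group on C4, and C4 is triple-bonded to N8. N8 bears a formal positive charge, and O1, bonded to N8, bears a formal negative one. The other molecule is an aldehyde: C7 holds a hydrogen and a double bond to O2. Next to C7 stands a carbon with a bromine, a methyl group and a hydrogen, a stereocentre as drawn.

And the right side? You see one molecule, with a five-membered ring made of C4, N8, O1, C7 and O2. Which bonds are new? C4-O2 forms, and O1-C7 forms. Which are gone? No link between two atoms is gone, but two multiple bonds give way: C4-N8 drops to a double bond, and O2-C7 drops to a single bond. What has become of the formal charges? Neither N8 nor O1 carries one on the right. C7 is now bonded to both O1 and O2, and the drawing gives it a defined configuration, which makes it a stereocentre too.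

The two levels differ in how the energy is computed, not in the structures: the geometries are those of B3LYP-D3(BJ)/def2-SVP; by reaction energy is meant the difference between the separate, relaxed molecules of the two sides; electronic energies in the gas phase are used throughout. This step's reaction energy is -29.7 kcal/mol at B3LYP/def2-SVP and -34.8 kcal/mol at B3LYP-D3(BJ)/def2-SVP: the reaction energy shifts by -5.1 kcal/mol. Within the class, over 73 counted steps, shifts run from -5.7 kcal/mol to -4.2 kcal/mol in eight cases of ten, with a median of -5.1 kcal/mol; this step is among those counted and lies inside that span. On a further step of the class, take 5.1 kcal/mol off the value at B3LYP/def2-SVP, and the result estimates that step's reaction energy at B3LYP-D3(BJ)/def2-SVP, with a margin of 0.9 kcal/mol, as far as that span reaches from the median; it is the shift's spread that the margin measures: how near either level comes to the true value is another matter. On this step -29.7 kcal/mol less 5.1 kcal/mol gives -34.8 kcal/mol, which is the value computed at B3LYP-D3(BJ)/def2-SVP to the tenth. B3LYP-D3(BJ)/def2-SVP puts this step's reaction energy too high: on the same geometries ωB97M-V/def2-TZVP gives -42.9 kcal/mol.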